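Let us put on the board what the forecaster could see, and what not. It had the drawn structures, the list of bonds that change, and the questions; it had no number from any calculation. The reactant is `C[C:9](C)(C)[NH:6][C:7](=O)[O:5]O`. The tert-butyl carbon C9 sits on the nitrogen N6, N6 is bonded to the carbonyl carbon C7, and C7 carries the peroxy oxygen O5. The products are `C[C:9](C)(C)[O:5]O` and `O=[C:7]=[NH:6]`. Between these pictures C9-O5 forms, C9-N6 breaks and C7-O5 breaks. The reacting atoms C9, N6, C7 and O5 make a ring of four atoms at the transition state.

Now the reasoning from the structures alone. The forecaster reasoned that C9 would have to exchange its partner with the leaving nitrogen and the incoming oxygen on the same side, and it reasoned that such an arrangement should be costly for a saturated carbon. It expected some relief from the three methyl groups, which should let C9 take on cationic character. The forecaster pictured the transition state as something like an ion pair, with a flattened tert-butyl unit opposite an anionic remainder. Both contacts to C9 should then be stretched beyond ordinary single bonds. The forecaster thought that C9-N6 should be substantially broken, and it expected the C9-O5 contact to be somewhat longer still, since O5 should be a weak nucleophile while it stays attached to C7. For the barrier, the forecaster argued that pulling nitrogen and carbon apart into charges should be expensive, and it expected the attraction inside the pair to limit the expense. As to position, the forecaster judged that a strongly stretched breaking bond and a forming bond still distant from its final length should place the transition state in the middle.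

Bond orders (Wiberg, IAO basis) and IAO charges are ours, at B3LYP-D3(BJ)/def2-SVP on the geometries of the RGD1 data set. The saddle point and the energies are that set's own: electronic energies at B3LYP-D3/TZVP in the gas phase, each side as the set optimised it, each molecule on its own. The set assigned the saddle point to this reaction with a trained classifier, and it reports no path followed from it at a DFT level.

We go to the geometry of the four-membered arrangement. For the new contact, the optimised saddle point has a C9-O5 distance of 2.57 Å at the transition state. On that contact, the forecast of 2.55 Å for C9-O5 is 0.02 Å shorter than the calculated value and counts as a hit. The bond from C9 to nitrogen comes next, and the same structure shows a C9-N6 distance of 2.74 Å. The forecast of 2.40 Å for C9-N6 is 0.34 Å shorter than the calculated value. The forecaster's expectation that the C9-O5 contact would be longer than C9-N6 does not hold. The third bond of the ring has a C7-O5 distance of 1.47 Å.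

How much bonding do these distances carry? The bond orders around C9 are a C9-O5 bond order of 0.10 and a C9-N6 bond order of 0.11. On the other side of the ring we find a C7-O5 bond order of 0.80 and an N6-C7 bond order of 1.55.

Expressed as shares of each bond's change: C9-N6 has made 88% of its change in bond order, while C9-O5 has made 11% of its change in bond order. For the carbonyl side, C7-O5 has made 15% of its change in bond order. The unevenness is condensed in a synchronicity of 0.33 at the transition state, and on average the three forming and breaking bonds stand at 38% of their change in bond order at the transition state. Regarding where the saddle point lies between the two sides, the blind forecast that the transition state would be central does not hold: this is an early transition state.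

That leaves the energies. Splitting the reactant into the two products comes out as a 17.5 kcal/mol reaction energy. For the way back the data set has a reverse barrier of 51.2 kcal/mol above the separate products. In the forward direction the calculation gives a 68.7 kcal/mol barrier above the reactant. Set beside this number, the blind forecast of 66.0 kcal/mol for the barrier lies 2.7 kcal/mol under the calculated value.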